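Which bonds have to change in this step? Here it is, with the reacting atoms labelled: `CC(C)(C)[C@@H:8]1[CH:9]=[C:3](C)[O:1]1>>CC(C)(C)/[CH:8]=[CH:9]/[C:3](C)=[O:1]`. On the left you find a four-membered ring of O1, C8, C9 and C3, with a tert-butyl group on C8 and a methyl group on C3. What happens to that ring? O1-C8 breaks. O1-C3 rises to a double bond. C9-C8 rises to a double bond. C3-C9 drops to a single bond. So you count one broken bond, no new bond between atoms that were apart, and three bonds that change their order. On the right you have an open chain: the tert-butyl group on C8, a carbon-carbon double bond between C8 and C9, and C3 holding the methyl group and a carbonyl oxygen.

The step drawn here, read from left to right, is a four-electron ring opening of a 2H-oxete.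

Where were the structures found? The saddle point and the minima on both sides were optimised at B3LYP-D3(BJ)/def2-SVP, and every other level you meet here is a single point on those geometries. Three questions stand open. How high is the barrier? What is the reaction energy? And how far do those numbers differ from one level to the next?

Barriers are counted from the reactant at its lowest located minimum; unless something else is named they are given in electronic energy, in the gas phase, at B3LYP-D3(BJ)/def2-SVP. For the climb out of the reactant, the calculation gives a 24.4 kcal/mol barrier in electronic energy above the reactant at its lowest located minimum at B3LYP-D3(BJ)/def2-SVP in the gas phase. Across the whole step you have a reaction energy of -25.9 kcal/mol in electronic energy between the separate, relaxed molecules of the two sides at B3LYP-D3(BJ)/def2-SVP in the gas phase.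

Now the single points, one level after another. Take M06-2X/def2-TZVP: what does the climb come to there? The answer is a 29.7 kcal/mol barrier in electronic energy above the reactant at its lowest located minimum at M06-2X/def2-TZVP//B3LYP-D3(BJ)/def2-SVP in the gas phase. For the two sides of the step you get a reaction energy of -22.4 kcal/mol in electronic energy between the separate, relaxed molecules of the two sides at M06-2X/def2-TZVP//B3LYP-D3(BJ)/def2-SVP in the gas phase. Set against B3LYP-D3(BJ)/def2-SVP, M06-2X/def2-TZVP//B3LYP-D3(BJ)/def2-SVP raises the barrier, counted from the reactant at its lowest located minimum, by 5.4 kcal/mol, both in electronic energy in the gas phase.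

Then comes ωB97X-D/def2-SVP. What do you read for the climb now? Computed there, the step has a 28.9 kcal/mol barrier in electronic energy above the reactant at its lowest located minimum at ωB97X-D/def2-SVP//B3LYP-D3(BJ)/def2-SVP in the gas phase. The two sides come with a reaction energy of -22.4 kcal/mol in electronic energy between the separate, relaxed molecules of the two sides at ωB97X-D/def2-SVP//B3LYP-D3(BJ)/def2-SVP in the gas phase. Set against B3LYP-D3(BJ)/def2-SVP, ωB97X-D/def2-SVP//B3LYP-D3(BJ)/def2-SVP raises the barrier, counted from the reactant at its lowest located minimum, by 4.6 kcal/mol, both in electronic energy in the gas phase.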